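On seeing `C(c1c[c:6]([CH:9]=[CH2:1])cs1)N[C@@H]1C[C@@H]2C(C)(C)[C@@H](C2)[C@H]1C.C[C:3](C)C>>C1[C@@H]2C([C@H]([C@@H](C)[C@@H]1NCc1c[c:6](cs1)[CH:9][CH2:1][C:3](C)(C)C)C2)(C)C` the forecaster reasoned that a carbon radical should attack the unsubstituted end of the vinyl group. As drawn, the step is an attack of a carbon radical on the methylene end of a vinyl arene. As drawn, C1-C3 forms and C1-C9 turns into a single bond, and the product carries its unpaired electron on C9.

What should such a step cost? The forecaster argued that the addition should be clearly exothermic. It reasoned that a sigma bond would replace a pi bond and that the new radical would gain from conjugation with the thiophene ring. That driving force should give an early transition state with a long forming bond. What pushes the other way? The forecaster thought the three methyl groups on C3 would oppose the approach to C1, and it expected the pyramidalising of the radical centre to cost some energy. The forecaster judged that polar help should be slight. What else could shift the height? The forecaster pictured contacts between the radical and the large substrate binding the two partners. It reasoned that part of this binding would be lost in the more tightly directed approach, and that this loss should raise the apparent barrier. The forecaster concluded that a tertiary radical adding to a conjugated alkene should keep the forming bond long at the saddle point.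

Any number needs its terms stated before it can be weighed. Gas-phase electronic energy is meant, measured from the two partners' complex. The source of both geometries and energies is OrbMol v2, a neural network potential.

What is the energy balance of the step? The calculation gives a reaction energy of -27.4 kcal/mol between the path's two minima. And how high is the climb? The partners have to clear a barrier that comes to 5.9 kcal/mol. The blind guess of 6.5 kcal/mol for the barrier came out 0.6 kcal/mol too high. The start is one located arrangement of the partners, in one conformer, which need not be the lowest.

Which geometry stands behind that height? Three pictures are needed for the vinyl bond: the optimised structures have C1-C9 measuring 1.33 Å at the path's start, a C1-C9 distance of 1.35 Å at the saddle point and a C1-C9 distance of 1.49 Å in the path's last minimum. The link between the vinyl group and the ring needs the same three: here the computation gives C9-C6 of length 1.47 Å in the path's first minimum, a C9-C6 distance of 1.46 Å in the transition state and a C9-C6 distance of 1.40 Å at the path's product end. What remains to be known is the new bond itself. The finished bond comes to a C1-C3 distance of 1.55 Å at the path's product end, set beside C1-C3 at 2.31 Å at the saddle point. The guess of 2.35 Å for C1-C3 came out 0.04 Å too long. The potential approximates ωB97M-V with def2-TZVPD.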